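Student: What actually happens when these two molecules meet?

Tutor: Let us sharpen that: at the transition state, which new bond has come further, the one to boron or the one to hydrogen? Start from the step as drawn: `CC(=O)OCC[C:7]#[CH:1].C1CO[BH:8]O1>>CC(=O)OCC[C:7](=[CH2:1])[B:8]1OCCO1`

The step drawn here, read from left to right, is a hydroboration of an alkyne by a free monomeric borane, boron and hydrogen adding to one side over four centres.

Partner A is `[CH:1]#[C:7]CCOC(C)=O`, which bears C1 and C7, and partner B is `[BH:8]1OCCO1`, which bears H8 and B8. Partner A ends in a carbon-carbon triple bond. C1 is the terminal carbon, and C7 is the inner carbon, which bears two methylene groups leading to the oxygen of the ester group. Partner B is a five-membered ring holding two oxygens and two carbons besides its boron. That boron, B8, carries H8.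

Reading across the arrow, C7-B8 forms, C1-H8 forms and B8-H8 breaks. In the product, C7 and C1 are joined by a double bond. So the questions are these. How long is each of the three bonds at the saddle point? How far has each come? Which partner gives up electrons, and what does it cost to bend each partner into shape?

Begin with the geometry. The optimised saddle point has lengths of 1.73 Å for C7-B8 and 1.65 Å for C1-H8 and 1.28 Å for B8-H8 at the transition state. In the product, the two new bonds show C7-B8 measuring 1.56 Å at the product end of the path and C1-H8 measuring 1.09 Å. For the bond that breaks, the starting point is B8-H8 measuring 1.20 Å at the reactant end of the path.

Lengths alone leave the progress of each bond open. By bond order is meant the Wiberg bond order in the IAO basis, by charge the IAO charge, at B3LYP-D3(BJ)/def2-SVP. C7-B8 has covered 57% of the way to its product bond order at the transition state, and C1-H8 has covered 21% of the way to its product bond order. For the third bond, B8-H8 has covered 34% of the way to its product bond order. Now the opening question has its answer: at the transition state, C1-H8 is less advanced than C7-B8, because the bond order of C7-B8 at the transition state, 0.55, is larger than that of C1-H8, 0.20.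

Where does this point lie between reactant and product? On average the three forming and breaking bonds stand at 37% of their change in bond order at the transition state, and the transition state is early. The calculation assigns a synchronicity of 0.74 at the transition state, and the path has a single stage.

Which way does charge move? Partner A has given up 0.20 e of charge at the transition state, and partner B has taken up 0.20 e of charge at the transition state.

Now for the energies. Unless something else is named, barriers are counted from the complex of the two partners and given in enthalpy, in the gas phase, at M06-2X/def2-TZVP//B3LYP-D3(BJ)/def2-SVP.

What does bending each partner cost? The electronic distortion energy of partner B at B3LYP-D3(BJ)/def2-SVP in the gas phase, 29.7 kcal/mol, is larger than that of partner A, 9.6 kcal/mol. Beside these costs stands an electronic interaction energy of -11.0 kcal/mol between the two distorted partners at the transition state at B3LYP-D3(BJ)/def2-SVP in the gas phase.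

How high is the climb? The calculation finds a 35.7 kcal/mol barrier at M06-2X/def2-TZVP//B3LYP-D3(BJ)/def2-SVP in the gas phase, in enthalpy, above the complex of the two partners.

And where does the step end? It closes with a reaction energy of -39.4 kcal/mol at M06-2X/def2-TZVP//B3LYP-D3(BJ)/def2-SVP in the gas phase, in enthalpy, between the minima at the two ends of the path.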